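`CO[c:2]1o[cH:9][cH:5][cH:1]1.c1coc(C[CH:8]=[O:3])c1`

Notes to self on a pair of cycloadditions. Structures first. Both reactions start from the diene `CO[c:2]1o[cH:9][cH:5][cH:1]1`. The methoxy group sits directly on C2, a ring carbon that gains a bond to O3. C9, the other ring carbon beside the ring oxygen, carries only hydrogen and gains a bond to C8. The partner is `c1coc(C[CH:8]=[O:3])c1` in the 2-furyl member and `c1cncc(C[CH:8]=[O:3])c1` in the 3-pyridyl member. In each aldehyde, a methylene on C8 carries the ring. The whole reaction, drawn for the 2-furyl member: `CO[c:2]1o[cH:9][cH:5][cH:1]1.c1coc(C[CH:8]=[O:3])c1>>CO[C@@:2]12O[C@@H:9]([CH:5]=[CH:1]1)[C@@H:8](Cc1ccco1)[O:3]2`. Two new bonds are drawn, C9-C8 and C2-O3. C8-O3 drops to a single bond, as do C9-C5 and C1-C2, and C5-C1 rises to a double bond.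

The one change is 2-furyl swapped for 3-pyridyl on that methylene. The swapped group sits on the carbon next to C8, and none of its own atoms gains or loses a bond.

What should that do to the barrier? The forecaster reasoned that a 3-pyridyl ring would withdraw density through its nitrogen, while a 2-furyl ring would withdraw only weakly through its oxygen. The intervening methylene should blunt either effect. The forecaster expected C8 to be only slightly more electrophilic with the 3-pyridyl ring. It concluded that the two barriers would come out about the same.

Unless the sentence names something else, read every energy as electronic energy at ωB97M-V/def2-TZVP on geometries from B3LYP-D3(BJ)/def2-SVP in the gas phase and every barrier as measured from the separated molecules. The blind forecast that the two barriers would come out about the same does not hold: the barrier in electronic energy above the separated molecules at ωB97M-V/def2-TZVP//B3LYP-D3(BJ)/def2-SVP in the gas phase for the 2-furyl member, 12.0 kcal/mol, is lower than that for the 3-pyridyl member, 13.8 kcal/mol. On the size of the gap, the blind forecast of 0.4 kcal/mol for the gap between the two barriers in electronic energy above the separated molecules at ωB97M-V/def2-TZVP//B3LYP-D3(BJ)/def2-SVP in the gas phase came out 1.4 kcal/mol too small. In the calculation, the barrier in electronic energy above the separated molecules at ωB97M-V/def2-TZVP//B3LYP-D3(BJ)/def2-SVP in the gas phase of the 3-pyridyl member lies 1.8 kcal/mol above that of the 2-furyl member.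

How do the two transition states look? In each, the reacting atoms form a ring of six atoms, and the shape is endo. Bond orders are Wiberg bond orders in the IAO basis and charges are IAO charges, at B3LYP-D3(BJ)/def2-SVP. The swapped group stands one carbon away from C8. The bond to look at next is C9-C8, with C2-O3 as its partner. The two members are about the same in the share of its change in bond order that C9-C8 has made, the share of its change in bond order that C2-O3 has made, the charge on C9, the charge on C2, the charge on C8 and the charge on O3, all at the transition state. Inside the furyl aldehyde's path, C9-C8 is further along than C2-O3 at the transition state of the 2-furyl member. The same question for the pyridyl aldehyde: at the transition state of the 3-pyridyl member, C2-O3 is less advanced than C9-C8. Along the path, the transition state is central in both members.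

Now where the step ends: `CO[C@]12C=C[C@H](O1)[C@@H](Cc1ccco1)O2` for the 2-furyl member and `CO[C@]12C=C[C@H](O1)[C@@H](Cc1cccnc1)O2` for the 3-pyridyl member. The reaction energy in electronic energy between the separate, relaxed molecules of the two sides at ωB97M-V/def2-TZVP//B3LYP-D3(BJ)/def2-SVP in the gas phase for the 3-pyridyl member, -7.0 kcal/mol, is higher than that for the 2-furyl member, -8.5 kcal/mol. One last look at the two barriers: the barrier in electronic energy above the separated molecules at B3LYP-D3(BJ)/def2-SVP in the gas phase for the 2-furyl member, 9.9 kcal/mol, and that for the 3-pyridyl member, 10.8 kcal/mol, are about the same.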